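`C[B@H-:7](Cc1ccccc1)[N+:9](C)=[CH2:6]>>C[B:7](Cc1ccccc1)[N:9](C)[CH3:6]`

`C[B@@H-:7](C1OCCO1)[N+:9](C)=[CH2:6]>>C[B:7](C1OCCO1)[N:9](C)[CH3:6]`

The two reactions drawn here belong to one class: read from left to right, each is a hydride shift from boron to carbon in the Lewis adduct of a borane and an imine.

Same core in the benzyl member and the 1,3-dioxolan-2-yl member: a four-coordinate boron, B7, formally negative, carries a methyl group, the hydrogen H7, the varied group and the imine nitrogen N9. N9 is formally positive, holds a methyl group of its own and is double-bonded to the methylene carbon C6. The bond changes are the same in both reactions: H7-C6 forms and B7-H7 breaks, with B7 and C6 both attached to N9. C6-N9 drops to a single bond.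

Now the one group that differs. It sits directly on B7, an atom that gives up a bond in this step. In the benzyl member it is a methylene carrying a phenyl ring, attached to B7 through that methylene carbon. In the 1,3-dioxolan-2-yl member, B7 is attached to the ring carbon between the two oxygens. That ring has five atoms: two oxygens and three carbons.

Products, for later reference: both are neutral, with no formal charges. B7 is three-coordinate, bearing its methyl group, the varied group and N9. C6 is now a methyl group, which leaves N9 with two methyl groups.

Either member's barrier starts from the reactant at its lowest located minimum; gaps of 1.0 kcal/mol or less are left uncalled; each structure is the one optimised at B3LYP-D3(BJ)/def2-SVP, whatever the level of its energy; every barrier below is an electronic energy in the gas phase.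

At M06-2X/def2-TZVP the barrier is 29.8 kcal/mol for the benzyl member and 32.5 kcal/mol for the 1,3-dioxolan-2-yl member; the benzyl member's is the lower by 2.7 kcal/mol.

The benzyl member comes to a barrier of 28.8 kcal/mol at ωB97M-V/def2-TZVP, the 1,3-dioxolan-2-yl member to one of 31.9 kcal/mol: the benzyl member has the lower barrier, by 3.1 kcal/mol.

Between M06-2X/def2-TZVP and ωB97M-V/def2-TZVP the two barriers move by -1.0 kcal/mol (the benzyl member) and -0.6 kcal/mol (the 1,3-dioxolan-2-yl member): the gap (the 1,3-dioxolan-2-yl member's barrier less the benzyl member's) goes from +2.7 kcal/mol to +3.1 kcal/mol and so moves by 0.4 kcal/mol.

Among 130 counted pairs that 95 reactions of the class form, the sizes of the moves have these medians: 0.4 kcal/mol for a barrier, 0.4 kcal/mol for a gap; for eight of ten gaps the move is 0.7 kcal/mol or less; 78 of the pairs have a gap that is called at M06-2X/def2-TZVP: at ωB97M-V/def2-TZVP the order is kept in 74 of these, turned round in none and too close to call in 4; this pair is among those counted.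

For a further pair of this class, the estimate of the gap at ωB97M-V/def2-TZVP is the gap at M06-2X/def2-TZVP, to within 0.7 kcal/mol in eight cases of ten; the barriers themselves move no further in this class: 0.4 kcal/mol in the median against 0.4 kcal/mol; the 0.7 kcal/mol comes from the spread of the gaps' moves and says nothing of the error of either level.

The gap of this pair moves by 0.4 kcal/mol, which lies within the 0.7 kcal/mol that covers eight cases of ten; the pair's order holds: the benzyl member has the lower barrier at M06-2X/def2-TZVP and at ωB97M-V/def2-TZVP.

How often such an estimate holds was counted on some computed cases of the class; for further cases it may hold less often.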